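Which bonds have to be made and broken in `CC[C:3](=[O:4])/[CH:6]=[CH:2]\[O:1][Si:7](C)(C)C>>CC/[C:3]([O:4][Si:7](C)(C)C)=[CH:6]/[CH:2]=[O:1]`? O4-Si7 forms and O1-Si7 breaks. Along the carbon chain between the two oxygens, C3-C6 rises to a double bond and C2-O1 rises to a double bond, while O4-C3 drops to a single bond and C6-C2 drops to a single bond.

As drawn, from left to right, this step is a 1,5-shift of a silyl group between the two oxygens of a silyl enol ether of a 1,3-dicarbonyl compound.

Silicon is the atom in transit. It starts on O1 and ends on O4, carrying its three methyl groups. The ethyl group stays on C3. Each side of the reaction holds one silicon-oxygen bond, one carbon-oxygen double bond and one carbon-carbon double bond.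

Three questions are open. How high is the barrier on the way from one side to the other? What is the reaction energy? How far do these numbers differ from level to level?

The geometries come from B3LYP-D3(BJ)/def2-SVP. The saddle point and the minima on both sides were optimised there, and every other level below is a single point on those geometries. Unless something else is named, an energy here is an electronic energy at B3LYP-D3(BJ)/def2-SVP in the gas phase, and a barrier is counted from the reactant at its lowest located minimum.

What does the geometry's own level give? For the passage of silicon, the calculation finds a 10.2 kcal/mol barrier in electronic energy above the reactant at its lowest located minimum at B3LYP-D3(BJ)/def2-SVP in the gas phase. The step carries a reaction energy in electronic energy between the separate, relaxed molecules of the two sides at B3LYP-D3(BJ)/def2-SVP in the gas phase that comes to -0.7 kcal/mol.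

What happens with another functional and a basis set of its own? On those geometries, the next calculation yields a 9.7 kcal/mol barrier in electronic energy above the reactant at its lowest located minimum at M06-2X/6-31G(d)//B3LYP-D3(BJ)/def2-SVP in the gas phase. For the two sides, this calculation has a reaction energy in electronic energy between the separate, relaxed molecules of the two sides at M06-2X/6-31G(d)//B3LYP-D3(BJ)/def2-SVP in the gas phase that comes to -0.5 kcal/mol. In electronic energy in the gas phase, the change from B3LYP-D3(BJ)/def2-SVP to M06-2X/6-31G(d)//B3LYP-D3(BJ)/def2-SVP moves the barrier, counted from the reactant at its lowest located minimum, by 0.5 kcal/mol, which counts as about the same.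

The next question keeps that functional and changes the basis set. What is the barrier then? On the same geometries, the computed value is a 12.1 kcal/mol barrier in electronic energy above the reactant at its lowest located minimum at M06-2X/6-311+G(d,p)//B3LYP-D3(BJ)/def2-SVP in the gas phase. The two sides are then linked by a reaction energy in electronic energy between the separate, relaxed molecules of the two sides at M06-2X/6-311+G(d,p)//B3LYP-D3(BJ)/def2-SVP in the gas phase that comes to -0.2 kcal/mol. In electronic energy in the gas phase, the change from B3LYP-D3(BJ)/def2-SVP to M06-2X/6-311+G(d,p)//B3LYP-D3(BJ)/def2-SVP raises the barrier, counted from the reactant at its lowest located minimum, by 1.9 kcal/mol.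

Two levels remain, and each puts a new functional on the basis set of the geometry's own level. What does the first of them give? On those geometries, the calculation returns an 8.7 kcal/mol barrier in electronic energy above the reactant at its lowest located minimum at PBE0-D3(BJ)/def2-SVP//B3LYP-D3(BJ)/def2-SVP in the gas phase. The step here carries a reaction energy in electronic energy between the separate, relaxed molecules of the two sides at PBE0-D3(BJ)/def2-SVP//B3LYP-D3(BJ)/def2-SVP in the gas phase that comes to -0.5 kcal/mol. In electronic energy in the gas phase, the change from B3LYP-D3(BJ)/def2-SVP to PBE0-D3(BJ)/def2-SVP//B3LYP-D3(BJ)/def2-SVP lowers the barrier, counted from the reactant at its lowest located minimum, by 1.5 kcal/mol.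

One level closes the list. What does it give for the same saddle point? On the same geometries, this last calculation has a 10.7 kcal/mol barrier in electronic energy above the reactant at its lowest located minimum at ωB97X-D/def2-SVP//B3LYP-D3(BJ)/def2-SVP in the gas phase. For the two sides, the calculation has a reaction energy in electronic energy between the separate, relaxed molecules of the two sides at ωB97X-D/def2-SVP//B3LYP-D3(BJ)/def2-SVP in the gas phase that comes to -0.5 kcal/mol. In electronic energy in the gas phase, the change from B3LYP-D3(BJ)/def2-SVP to ωB97X-D/def2-SVP//B3LYP-D3(BJ)/def2-SVP moves the barrier, counted from the reactant at its lowest located minimum, by 0.4 kcal/mol, which counts as about the same.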